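Start at the reactant end of the path, before any bond has started to change, where there is one molecule to look at and nothing has left it yet. The step as drawn, with the reacting atoms numbered, is `Clc1ccccc1-c1cccc([C:5]2=[CH:1][C:10](=[O:7])[C:8](=[O:4])[O:6]2)c1>>Clc1ccccc1-c1cccc([C:5]([CH:1]=[C:10]=[O:7])=[O:6])c1.[C-:8]#[O+:4]`. As drawn, from left to right, this step is a loss of carbon monoxide from a furan-2,3-dione to an alpha-oxoketene.

Back on the left-hand side, read the starting material atom by atom. The core is a five-membered ring with one oxygen and four carbons in it. Walk round it from the ring oxygen. O6 is joined to C5 and to C8. C8 carries O4 as a carbonyl oxygen, so O6, C8 and O4 make up a cyclic ester. C8 is also joined to C10, which carries O7 as a second carbonyl oxygen, so the two carbonyl carbons sit side by side. C10 is joined to C1, and C1 carries the one hydrogen on the ring. C1 is double-bonded to C5, and C5 is the atom that takes us back to O6.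

C5 also bears the one substituent on the ring, a benzene ring. At the meta position of that benzene ring hangs a second benzene ring, and this one has a chlorine on the carbon next to the link between the two. Every labelled atom is in the five-membered ring or directly on it, and the two benzene rings come through the step as they went in.

On the right-hand side stand two molecules. One is carbon monoxide, `[C-:8]#[O+:4]`, made of C8 and O4. The other, `[O:7]=[C:10]=[CH:1][C:5](=[O:6])c1cccc(-c2ccccc2Cl)c1`, is an open chain: the aryl group on C5, C5 now a ketone carbon with O6 on it, then C1 with its hydrogen, then C10 with O7 as the ketene end.

Two bonds break, O6-C8 and C8-C10, and these are the two ring bonds of C8. No new bond joins atoms that were apart. The rest is a shift of bond order along the atoms that remain. O6-C5 rises to a double bond, and the ring oxygen ends as a carbonyl oxygen on C5. C1-C5 drops to a single bond. C10-C1 rises to a double bond, which gives the ketene unit running through C1, C10 and O7. C8-O4 ends as the triple bond drawn in carbon monoxide.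

How far a bond has come means the share that it has made of its change in Wiberg bond order between the path's two ends; energies are electronic, at B3LYP-D3(BJ)/def2-SVP, in the gas phase, counted from the minimum at the reactant end of the path. This step's barrier is 28.2 kcal/mol and its reaction energy +18.9 kcal/mol. The saddle point has O6-C8 at 2.06 Å (bond order 0.25) and C8-C10 at 2.08 Å (bond order 0.36). There the two breaking bonds have come 67% of their way on the mean; in its class, 158 steps computed alike, the median is 69% and eight of ten lie between 65% and 74%: this step lies inside that span. Halved at the median of their reaction energies, +18.8 kcal/mol, these steps show a median of 67% at the saddle points of the less uphill half and of 72% in the other half: in this class the bonds have come less far at the saddle points of the less uphill steps; this step is of the more uphill half. Beside two other classes computed alike, from the most downhill on, each with its median reaction energy and the median of how far the bonds have come at its saddle points: a 1,3-dipolar cycloaddition of a nitrile sulfide to an alkene, 410 steps: -33.6 kcal/mol, 27%; a transfer of two hydrogens from an amine borane to a carbonyl group, 97 steps: -15.3 kcal/mol, 38%; this step's class, 158 steps: +18.8 kcal/mol, 69%. Over the steps of this step's class the bond in O6-C8's place is the further along at the saddle point in 78 of every 100, the one in C8-C10's place in 0; in 22 the two are level or no call can be made; in this step O6-C8 is the further along. On a next step of this step's class allow for 5 points to either side of the class's median: eight of ten or more of its steps lie within that; less far the less uphill that next step is. At the more reliable ωB97M-V/def2-TZVP the median reaction energy for the 1,3-dipolar cycloaddition of a nitrile sulfide to an alkene would be about -44 kcal/mol in place of -33.6 kcal/mol.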